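In `COC(OC)[C:3](/[CH:5]=[N:4]/C)=[N+:9]=[N-:7]>>COC(OC)[c:3]1[cH:5][n:4](C)[n:7][n:9]1`, which bonds have to be made and broken, and what stands on each side of the step? The bond to be made is N4-N7; what gives way is one bond of each of the double bonds N4-C5 and C3-N9, which drop to single bonds. As drawn, from left to right, this step is a ring closure of an alpha-diazoimine to a 1,2,3-triazole. No pair of atoms joined on the left has parted on the right. The left side is an open chain. C3 is the diazo carbon, double-bonded to N9, which carries the formal positive charge, and N9 is joined to the terminal N7, which carries the formal negative charge. C3 also bears the dimethoxymethyl group, a carbon with two methoxy groups and one hydrogen, and it is bonded to C5, the imine carbon, which has one hydrogen. C5 is double-bonded to N4, and N4 bears a methyl group. The right side is a five-membered ring without formal charges, holding C3, C5, N4, N7 and N9, with its three nitrogens in a row. C5-C3 rises to a double bond. N4 has three partners in the product: the methyl carbon, C5 and N7.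

Only the level of the energy changes: the geometries are those of B3LYP-D3(BJ)/def2-SVP; the comparison is of electronic energies in the gas phase; reaction energies are differences between the reactant and the product, each at its lowest located minimum. At B3LYP-D3(BJ)/def2-SVP this step's reaction energy is -23.0 kcal/mol; at B3LYP-D3(BJ)/def2-TZVP it is -20.5 kcal/mol; that is a shift of +2.5 kcal/mol. Over 92 counted steps of this class, shifts run from +1.9 kcal/mol to +2.8 kcal/mol in eight cases of ten, with a median of +2.3 kcal/mol; this step, one of those counted, lies inside that span. Given a further step of the class, the reaction energy at B3LYP-D3(BJ)/def2-TZVP is estimated as the one at B3LYP-D3(BJ)/def2-SVP plus 2.3 kcal/mol, usually to within 0.5 kcal/mol, that span's farthest reach from its median; the margin is on the shift between the two levels alone, not on how accurate either level is. On this step: -23.0 kcal/mol plus 2.3 kcal/mol gives -20.7 kcal/mol, where B3LYP-D3(BJ)/def2-TZVP gives -20.5 kcal/mol; the difference, 0.2 kcal/mol, is inside the margin.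

How often such an estimate holds was counted on some computed cases of the class; for further cases it may hold less often.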